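Start with what is on the page. One molecule, `CC(C)/[CH:6]=[S+:1]/[O-:9]`, is a three-atom chain of C6, S1 and O9, with a positive charge drawn on S1, a negative charge on O9, and an isopropyl group and one hydrogen on C6. The other, `CCC[CH:4]=[CH2:3]`, is a terminal alkene: C3 is a plain methylene end, and C4 beside it carries a propyl chain. C4 is the substituted carbon.

The two ends of the chain, C6 and O9, must each find one alkene carbon, and there are two ways to do that. As drawn in `CC(C)/[CH:6]=[S+:1]/[O-:9].CCC[CH:4]=[CH2:3]>>CCC[C@H:4]1[O:9][S:1][C@H:6](C(C)C)[CH2:3]1`, C6-C3 and O9-C4 form, and the substituted carbon ends up on oxygen. As drawn in `CC(C)/[CH:6]=[S+:1]/[O-:9].CCC[CH:4]=[CH2:3]>>CCC[C@@H:4]1[C@@H:6](C(C)C)[S:1][O:9][CH2:3]1`, C6-C4 and O9-C3 form, and the substituted carbon ends up on carbon. Either way two bonds form and a five-membered ring closes, with S1 and O9 joined in it. Each pairing can run exo or endo, giving four paths from the same two molecules: exo substituted carbon at oxygen leads to `CCC[C@@H]1C[C@@H](C(C)C)SO1`, exo substituted carbon at carbon to `CCC[C@H]1COS[C@@H]1C(C)C`, endo substituted carbon at oxygen to `CCC[C@H]1C[C@@H](C(C)C)SO1`, and endo substituted carbon at carbon to `CCC[C@@H]1COS[C@@H]1C(C)C`.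

The forecaster reasoned that orbital pairing would match C6 with C3 and O9 with C4. The forecaster argued that joining C6 to C4 would put two alkyl-bearing carbons side by side in the forming ring. The forecaster expected that both at-oxygen paths would have barriers below both at-carbon paths. The forecaster reasoned that in each pairing an endo approach would suffer repulsion from the propyl chain, while an exo approach would let the chain swing away. The forecaster expected that the barriers would rise from exo substituted carbon at oxygen through endo substituted carbon at oxygen and exo substituted carbon at carbon to endo substituted carbon at carbon.

What follows is electronic energy at ωB97M-V/def2-TZVP on geometries from B3LYP-D3(BJ)/def2-SVP in the gas phase wherever nothing else is named, with each barrier counted from the separated molecules. On the four barriers: the blind forecast that the barriers would rise in the order the exo substituted carbon at oxygen path, the endo substituted carbon at oxygen path, the exo substituted carbon at carbon path and the endo substituted carbon at carbon path does not hold: in rising order of the barrier in electronic energy above the separated molecules at ωB97M-V/def2-TZVP//B3LYP-D3(BJ)/def2-SVP in the gas phase: the endo substituted carbon at oxygen path, 17.3 kcal/mol; the exo substituted carbon at oxygen path, 18.6 kcal/mol; the exo substituted carbon at carbon path, 21.8 kcal/mol, and the endo substituted carbon at carbon path, 21.9 kcal/mol, about the same.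

Now the saddle points themselves, where the reacting atoms form a ring of five atoms. By bond order is meant the Wiberg bond order in the IAO basis, at B3LYP-D3(BJ)/def2-SVP. The transition state is early in all four paths.

The endo substituted carbon at oxygen path shows lengths of 2.17 Å for C6-C3 and 2.34 Å for O9-C4 at the transition state of the endo substituted carbon at oxygen path. C6-C3 has covered 41% of the way to its product bond order, and O9-C4 has covered 27% of the way to its product bond order.

The exo substituted carbon at oxygen path comes to lengths of 2.18 Å for C6-C3 and 2.25 Å for O9-C4 at the transition state of the exo substituted carbon at oxygen path. C6-C3 has covered 39% of the way to its product bond order, and O9-C4 has covered 29% of the way to its product bond order.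

For the exo substituted carbon at carbon path, the optimised structure has lengths of 2.22 Å for C6-C4 and 2.15 Å for O9-C3 at the transition state of the exo substituted carbon at carbon path. C6-C4 has covered 38% of the way to its product bond order, and O9-C3 has covered 34% of the way to its product bond order. At the transition state of the exo substituted carbon at carbon path, C6-C4 and O9-C3 are about equally far along.

The endo substituted carbon at carbon path has lengths of 2.23 Å for C6-C4 and 2.16 Å for O9-C3 at the transition state of the endo substituted carbon at carbon path. C6-C4 has covered 38% of the way to its product bond order, and O9-C3 has covered 34% of the way to its product bond order.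

Set the two paths with the substituted carbon at oxygen side by side: the endo substituted carbon at oxygen path is favoured over the exo substituted carbon at oxygen path, of the paths computed, and the barrier in electronic energy above the separated molecules at ωB97M-V/def2-TZVP//B3LYP-D3(BJ)/def2-SVP in the gas phase of the exo substituted carbon at oxygen path lies 1.3 kcal/mol above that of the endo substituted carbon at oxygen path. Over all four paths the calculation finds a range of 4.6 kcal/mol between the lowest and the highest value of the barrier in electronic energy above the separated molecules at ωB97M-V/def2-TZVP//B3LYP-D3(BJ)/def2-SVP in the gas phase in the series.

Next come the rings at the end of each path: in rising order of the reaction energy in electronic energy between the separate, relaxed molecules of the two sides at ωB97M-V/def2-TZVP//B3LYP-D3(BJ)/def2-SVP in the gas phase: the endo substituted carbon at oxygen path, -38.9 kcal/mol, and the exo substituted carbon at oxygen path, -38.0 kcal/mol, about the same; the exo substituted carbon at carbon path, -36.1 kcal/mol; the endo substituted carbon at carbon path, -34.2 kcal/mol.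

Does the reaction energy go along with the barrier here?

Among the four paths, in every pair that differs in both, the lower barrier in electronic energy above the separated molecules at ωB97M-V/def2-TZVP//B3LYP-D3(BJ)/def2-SVP in the gas phase goes with the lower reaction energy between the separate, relaxed molecules of the two sides; in one further pair the barrier differs though the reaction energy does not.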